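I start with the two molecules as drawn. The diene is `FC(F)(F)[C:3]([CH:2]=[CH2:6])=[CH2:8]`. Its trifluoromethyl group sits on C3, an inner carbon of the four-carbon chain. C8 is the methylene end attached to C3. C6 is the other methylene end, attached to C2, which carries only a hydrogen. The partner is `C[C:5]([N+](=O)[O-])=[CH2:7]`. Its C5 carries both the methyl group and the nitro group. Its C7 is a plain methylene end.

Now the fork. Two new bonds close a six-membered ring, and the ends can pair in two ways. In the meta pairing C6-C7 forms and C8-C5 forms, giving `C[C@@:5]1([N+](=O)[O-])[CH2:7][CH2:6][CH:2]=[C:3](C(F)(F)F)[CH2:8]1`. In the para pairing C6-C5 forms and C8-C7 forms, giving `C[C@]1([N+](=O)[O-])CC=C(C(F)(F)F)CC1`. Each pairing comes in an endo and an exo shape. That makes four paths: endo meta, endo para, exo para, exo meta. In every one the reacting atoms form a ring of six atoms at the transition state.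

What would one say from the structures alone? The forecaster reasoned that both partners carry a pulling group, so the electronic push toward one pairing should be weak. It reasoned that room around the new bonds would then decide. The forecaster thought that the meta pairing would bring the methyl, nitro and trifluoromethyl groups into one region, whereas the para pairing would join C5 to the open end C6. The forecaster expected that both para barriers would lie below both meta barriers. Within each pairing the forecaster argued that an endo nitro group would find a helpful contact with the diene framework, and that endo would lie below exo, with a thinner margin for meta.

I need a convention before any energy: the level is ωB97M-V/def2-TZVP//B3LYP-D3(BJ)/def2-SVP in the gas phase and the energies are given in electronic energy, unless something else is named; a barrier is counted from the separated molecules. On the ranking: the blind forecast that the barriers would rise in the order the endo para path, the exo para path, the endo meta path and the exo meta path stays open: the calculation does not settle it: in rising order of the barrier in electronic energy above the separated molecules at ωB97M-V/def2-TZVP//B3LYP-D3(BJ)/def2-SVP in the gas phase: the exo meta path, 16.0 kcal/mol, and the exo para path, 16.1 kcal/mol, and the endo para path, 16.6 kcal/mol, and the endo meta path, 16.8 kcal/mol, about the same.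

I commit to the spread next. The four barriers span a range of 0.8 kcal/mol between the lowest and the highest value of the barrier in electronic energy above the separated molecules at ωB97M-V/def2-TZVP//B3LYP-D3(BJ)/def2-SVP in the gas phase in the series. For the two exo paths, the barrier in electronic energy above the separated molecules at ωB97M-V/def2-TZVP//B3LYP-D3(BJ)/def2-SVP in the gas phase of the exo para path and that of the exo meta path lie 0.1 kcal/mol apart, which counts as about the same.

Now I look inside the transition states. One definition is due: by bond order is meant the Wiberg bond order in the IAO basis, by charge the IAO charge, at B3LYP-D3(BJ)/def2-SVP. As to position, the transition state is early in all four paths.

I take the endo meta path. There C6-C7 has covered 39% of the way to its product bond order at the transition state of the endo meta path, and C8-C5 has covered 24% of the way to its product bond order.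

Next the endo para path. Here C6-C5 has covered 22% of the way to its product bond order at the transition state of the endo para path, and C8-C7 has covered 42% of the way to its product bond order. In the calculation, at the transition state of the endo para path, C6-C5 is less advanced than C8-C7.

The exo para path makes the same two bonds. For it C6-C5 has covered 24% of the way to its product bond order at the transition state of the exo para path, and C8-C7 has covered 43% of the way to its product bond order. Again, at the transition state of the exo para path, C6-C5 is less advanced than C8-C7.

Then the exo meta path. In that one C6-C7 has covered 41% of the way to its product bond order at the transition state of the exo meta path, and C8-C5 has covered 26% of the way to its product bond order.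

What lies at the far side of each path? The computed reaction energies come out as follows, in rising order of the reaction energy in electronic energy between the separate, relaxed molecules of the two sides at ωB97M-V/def2-TZVP//B3LYP-D3(BJ)/def2-SVP in the gas phase: the endo meta path, -52.6 kcal/mol, and the endo para path, -52.6 kcal/mol, and the exo meta path, -52.6 kcal/mol, and the exo para path, -52.6 kcal/mol, about the same.

I close on the verdict: the exo meta path and the exo para path lie too close to name a winner.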